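`CCC(=O)[C@H:2]([CH:5]=[CH2:6])[N+:4](C)(C)[O-:8]>>CCC(=O)/[CH:2]=[CH:5]\[CH2:6][O:8][N:4](C)C`

`CC(C)[C@@H:2]([CH:5]=[CH2:6])[N+:4](C)(C)[O-:8]>>CC(C)/[CH:2]=[CH:5]\[CH2:6][O:8][N:4](C)C`

Read from left to right, both reactions drawn here are of one class: each is a [2,3]-Meisenheimer rearrangement of an allylic amine oxide.

Same in the propanoyl member and the isopropyl member: N4 carries two methyl groups and O8, with a formal positive charge on N4 and a formal negative charge on O8. N4 is bonded to C2, a stereocentre with one hydrogen, and C2 is bonded to C5, which is joined to the terminal C6 by a double bond. The bond changes are also shared. C6-O8 forms and C2-N4 breaks, while C5-C2 rises to a double bond and C6-C5 drops to a single bond.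

The one changed group sits directly on C2, a reacting atom. In the propanoyl member, C2 is bonded to a ketone carbonyl carbon that bears an ethyl group. In the isopropyl member, C2 is bonded to a branched carbon that bears two methyl groups and one hydrogen. Each group stays attached to C2 from reactant to product.

Each product is a neutral open chain running from the group through C2, C5, C6 and O8 to N4, with its two methyl groups. Its double bond lies between C2 and C5, drawn with the group and C6 on the same side.

One set of geometries, from the gas phase, serves both media; either member's barrier starts from the reactant at its lowest located minimum; which barrier is the lower is said only for gaps over 1.0 kcal/mol; electronic energy and the level B3LYP-D3(BJ)/def2-SVP apply to every barrier here.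

In the gas phase the calculation gives 10.8 kcal/mol for the propanoyl member and 15.0 kcal/mol for the isopropyl member; between the two lies a gap of 4.2 kcal/mol, the propanoyl member being the lower.

The propanoyl member's barrier stands at 10.6 kcal/mol and the isopropyl member's at 18.8 kcal/mol in a conductor-like polarizable continuum model of acetonitrile, a gap of 8.2 kcal/mol with the propanoyl member as the lower.

The change from the gas phase to the conductor-like model of acetonitrile moves the propanoyl member's barrier by -0.2 kcal/mol and the isopropyl member's by +3.8 kcal/mol; the gap, the isopropyl member's barrier less the propanoyl member's, goes from +4.2 kcal/mol to +8.2 kcal/mol: a move of 4.0 kcal/mol.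

Across 196 counted pairs of 103 reactions in this class, a gap moves by 0.8 kcal/mol in the median where a barrier moves by 4.2 kcal/mol (sizes alone), and by 1.4 kcal/mol or less in eight pairs of ten; of the 110 pairs with a called gap in the gas phase the order is the same in the conductor-like model of acetonitrile for 99, the other way round for none and too close to call for 11; the class's count takes in this pair too.

With a further pair of the class in view, the gap in the conductor-like model of acetonitrile is usually found within 1.4 kcal/mol of the gap in the gas phase; the barriers themselves move at least twice as far: 4.2 kcal/mol in the median against 0.8 kcal/mol; what is counted is what the change of medium does to a pair's gap, not the error of the continuum model.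

For this pair the gap's move is 4.0 kcal/mol: beyond the 1.4 kcal/mol that covers eight cases of ten; the pair's order holds: the propanoyl member has the lower barrier in the gas phase and in the conductor-like model of acetonitrile.

How often such an estimate holds was counted on some computed cases of the class; for further cases it may hold less often.

B3LYP-D3(BJ)/def2-SVP puts the gas-phase barriers too low: on the same geometries ωB97M-V/def2-TZVP gives 18.5 kcal/mol for the propanoyl member and 25.3 kcal/mol for the isopropyl member.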